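Which bonds have to be made and broken in `CSc1ccc([N:3]=[N+:7]=[N-:9])cc1.FC(F)(F)[C:8]#[N:5]>>CSc1ccc(-[n:3]2[n:7][n:9][n:5][c:8]2C(F)(F)F)cc1`?

The step drawn here, read from left to right, is a 1,3-dipolar cycloaddition of an organic azide to a cyano group.

Two bonds form, N3-C8 and N9-N5, and no bond is drawn as broken. Each new bond joins an end of the azide chain to an end of the cyano group.

What are the two molecules on the left? The azide is `CSc1ccc([N:3]=[N+:7]=[N-:9])cc1`. Its benzene ring carries a sulfur atom with a methyl group on it, and para to that sulfur stands the chain of N3, N7 and N9, with N3 bonded to a ring carbon. N7 carries a formal positive charge and N9 a formal negative charge. The partner is `FC(F)(F)[C:8]#[N:5]`, in which C8 and N5 are joined by a triple bond.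

What stands on the right? The one product is `CSc1ccc(-[n:3]2[n:7][n:9][n:5][c:8]2C(F)(F)F)cc1`, a tetrazole. That is a five-membered ring of four nitrogens and one carbon, and it carries no formal charges. Its atoms run N3, N7, N9, N5, C8 in that order. C8-N5, drawn triple on the left, and N7-N9, drawn double on the left, are both ring bonds on the right.

What sits at the reacting atoms? N3 bears the benzene ring, and C8 bears the trifluoromethyl group, so these two substituents stand on neighbouring ring atoms in the product. N9 and N5 bear no substituent on either side, and in the ring they are neighbours.

The two levels differ in how the energy is computed, not in the structures: the geometries are those of B3LYP-D3(BJ)/def2-SVP; each reaction energy is taken between the separate, relaxed molecules of the two sides; the energies are electronic, in the gas phase.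

At M06-2X/def2-TZVP this step's reaction energy is -33.2 kcal/mol; at ωB97M-V/def2-TZVP it is -36.5 kcal/mol: the reaction energy shifts by -3.3 kcal/mol.

In this class, with 31 steps counted, the same change of level shifts the reaction energy by -3.2 kcal/mol in the median, by -4.2 kcal/mol to -2.4 kcal/mol in eight of ten; among those counted, this step lies inside that span.

Given a further step of the class, the reaction energy at ωB97M-V/def2-TZVP is estimated as the one at M06-2X/def2-TZVP less 3.2 kcal/mol, usually to within 1.0 kcal/mol, as far as that span reaches from the median; such a margin covers the move from one level to the other and says nothing of the error left at the second.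

This step by the rule: -33.2 kcal/mol less 3.2 kcal/mol comes to -36.4 kcal/mol; the value computed at ωB97M-V/def2-TZVP is -36.5 kcal/mol, 0.1 kcal/mol away, inside the margin; the rule aside, 3.3 kcal/mol separates the value at M06-2X/def2-TZVP from the value at ωB97M-V/def2-TZVP.

How often such an estimate holds was counted on some computed cases of the class; for further cases it may hold less often.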